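`[N-:6]=[N+:9]=[O:2].CCOC(=O)/[CH:5]=[CH:8]/C`

Two bonds have to be made, O2-C5 and N6-C8, and you read them off the reaction: `[N-:6]=[N+:9]=[O:2].CCOC(=O)/[CH:5]=[CH:8]/C>>CCOC(=O)[C@H:5]1[O:2][N:9]=[N:6][C@@H:8]1C`. The step drawn here, read from left to right, is a 1,3-dipolar cycloaddition of nitrous oxide to an alkene. What are the two molecules? Nitrous oxide is drawn as a chain of three atoms: N6 at one end with a formal negative charge, N9 in the middle with a formal positive charge, and O2 at the other end, with a double bond on each side of N9. The alkene has its double bond between C5 and C8, and its two substituents are drawn trans: C5 bears an ethyl ester group and one hydrogen, C8 a methyl group and one hydrogen. Which end goes where? O2 joins C5, and N6 joins C8. No drawn bond breaks; O2-N9 drops to a single bond, and C5-C8 drops to a single bond. What is new in the product? A neutral five-membered ring, in which C5 carries O2 beside its ester group and C8 carries N6 beside its methyl group. At the transition state the ester group is s-cis, with the carbonyl oxygen on the same side of its bond to C5 as the double bond C5-C8. Barriers from the separated molecules, in electronic energy, in the gas phase, on geometries optimised at B3LYP-D3(BJ)/def2-SVP. -3.1 kcal/mol: by so much this step's barrier moves from M06-2X/def2-TZVP, 33.0 kcal/mol, to ωB97M-V/def2-TZVP, 29.9 kcal/mol. The median move among 284 steps of its class computed alike is -2.9 kcal/mol; eight of ten of those steps lie between -3.3 kcal/mol and -2.6 kcal/mol: this step lies inside that span. On a next step computed alike the M06-2X/def2-TZVP barrier and the class's median together estimate the barrier that ωB97M-V/def2-TZVP would give, allowance 0.4 kcal/mol: in the class itself that held for eight of ten or more of the steps. Left as they are, this step's two barriers are 3.1 kcal/mol apart; the class's median added gives a sum of 30.1 kcal/mol, 0.2 kcal/mol away: within the allowance. This step is one of the 284 steps counted.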